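In `O=c1o[cH:8][cH:2][cH:9][cH:6]1.CS(=O)(=O)[C:4](C)=[CH2:1]>>CS(=O)(=O)[C@@:4]1(C)[C@@H:8]2OC(=O)[C@@H:6]([CH:9]=[CH:2]2)[CH2:1]1` two bonds have to be made, C6-C1 and C8-C4, while C1-C4, C6-C9 and C2-C8 each drop to a single bond.

As drawn, from left to right, this step is a Diels-Alder reaction of a 2-pyrone with an alkene.

What stands on the left side? The pyrone `O=c1cccco1` is a six-membered ring of five carbons and one oxygen, with a carbonyl group on one ring carbon. The alkene `[CH2:1]=[C:4](C)S(C)(=O)=O` has a methylene end, C1, and its other alkene carbon, C4, carries a methyl group and a methylsulfonyl group.

Which end of the alkene meets which end of the pyrone? C8 is the ring carbon bound to the ring oxygen, and it takes the substituted carbon C4. C6 is the ring carbon bound to the carbonyl carbon, and it takes the methylene carbon C1.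

What stands on the right side? There is one molecule, the bridged lactone `C[C@@:4]1(S(C)(=O)=O)[CH2:1][C@@H:6]2[CH:9]=[CH:2][C@H:8]1OC2=O`. The carbons C6, C9, C2, C8, C4 and C1 make up a new ring of six carbons, spanned by the lactone bridge from C8 to C6. Within that ring, C9-C2 rises to a double bond. The product is drawn with three stereocentres, at C4, C6 and C8.

Throughout this class two molecules become one; each reaction energy is the difference between the separate, relaxed molecules of the two sides: what the product side has, less what the reactant side has; the level is B3LYP-D3(BJ)/def2-SVP in the gas phase, for geometries and harmonic frequencies too. For this step the calculation gives a reaction energy of -27.9 kcal/mol in electronic energy and of -23.3 kcal/mol with zero-point energy: its correction is +4.6 kcal/mol. Every vibration keeps some energy even at absolute zero, its zero-point energy; where two molecules join, part of their translation and rotation turns into new vibrations, which add to the product side's zero-point energy. Taking every class together, over 22,029 computed steps in which two molecules become one, none larger than 28 non-hydrogen atoms, the correction has a median of +4.5 kcal/mol, and four in five lie between +3.4 kcal/mol and +5.6 kcal/mol; so a step of no known class is estimated by its electronic reaction energy plus 4.5 kcal/mol, with 1.1 kcal/mol as the margin. That margin comes from the classes counted, most of them cycloadditions, and holds less often outside them. Counting this class alone, 317 steps give a median correction of +4.5 kcal/mol, four in five between +4.1 kcal/mol and +4.9 kcal/mol; this step's own correction lies inside that range. The reaction energy with zero-point energy of a further step of this class is estimated by its electronic reaction energy plus 4.5 kcal/mol, the margin being 0.4 kcal/mol, as far as that range reaches from the median; the margins told here describe the correction's spread, not the reaction energy's accuracy. This step by the coarser rule: -23.4 kcal/mol, against -23.3 kcal/mol from the calculation, a gap of 0.1 kcal/mol, inside that rule's margin of 1.1 kcal/mol. Worked with the class's median, -27.9 kcal/mol plus 4.5 kcal/mol comes to -23.4 kcal/mol, 0.1 kcal/mol from the computed -23.3 kcal/mol, inside the class's margin of 0.4 kcal/mol; of the two rules neither lands nearer.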